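In `COC/[N:7]=[CH:3]/[CH:9]=[N+:5]=[N-:8]>>COC[n:7]1[cH:3][cH:9][n:5][n:8]1`, the imine nitrogen N7 carries a methoxymethyl group, the one substituent other than hydrogen on the reacting atoms. Its oxygen stands one carbon away from N7, outside the ring that is to form. C3 and C9 each bear one hydrogen, and C9 also carries the diazo unit, with a formal positive charge on N5 and a formal negative charge on the terminal N8. The step drawn here, read from left to right, is a ring closure of an alpha-diazoimine to a 1,2,3-triazole. Reading the two sides against each other, the N7-N8 bond forms, and it closes a five-membered ring made of N7, C3, C9, N5 and N8. In the same step N7-C3 and C9-N5, double bonds as drawn in the reactant, drop to single bonds, and C3-C9, a single bond as drawn there, gains double-bond character.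

The saddle point and the minima on both sides were optimised at B3LYP-D3(BJ)/def2-SVP, and each other level discussed here is a single point on those structures. Two questions are open. How high is the barrier to this step, and how far does that number differ from level to level? And what reaction energy stands beside it at each level?

Energies are given in electronic energy at B3LYP-D3(BJ)/def2-SVP in the gas phase, unless something else is named, and a barrier is counted from the reactant at its lowest located minimum. On that footing the calculation finds an 8.1 kcal/mol barrier in electronic energy above the reactant at its lowest located minimum at B3LYP-D3(BJ)/def2-SVP in the gas phase. Beside it stands a reaction energy in electronic energy between the separate, relaxed molecules of the two sides at B3LYP-D3(BJ)/def2-SVP in the gas phase that comes to -22.1 kcal/mol.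

The next level keeps the basis set and leaves out the dispersion term: what does B3LYP/def2-SVP give? Here the step has an 8.8 kcal/mol barrier in electronic energy above the reactant at its lowest located minimum at B3LYP/def2-SVP//B3LYP-D3(BJ)/def2-SVP in the gas phase. The two sides are separated by a reaction energy in electronic energy between the separate, relaxed molecules of the two sides at B3LYP/def2-SVP//B3LYP-D3(BJ)/def2-SVP in the gas phase that comes to -21.2 kcal/mol. Set against B3LYP-D3(BJ)/def2-SVP, B3LYP/def2-SVP//B3LYP-D3(BJ)/def2-SVP moves the barrier, counted from the reactant at its lowest located minimum, by 0.7 kcal/mol, which counts as about the same, both in electronic energy in the gas phase.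

Now the basis set changes while the dispersion term stays. The calculation returns a 7.7 kcal/mol barrier in electronic energy above the reactant at its lowest located minimum at B3LYP-D3(BJ)/6-31G(d)//B3LYP-D3(BJ)/def2-SVP in the gas phase. For the two sides, the counterpart is a reaction energy in electronic energy between the separate, relaxed molecules of the two sides at B3LYP-D3(BJ)/6-31G(d)//B3LYP-D3(BJ)/def2-SVP in the gas phase that comes to -22.8 kcal/mol. Set against B3LYP-D3(BJ)/def2-SVP, B3LYP-D3(BJ)/6-31G(d)//B3LYP-D3(BJ)/def2-SVP moves the barrier, counted from the reactant at its lowest located minimum, by 0.4 kcal/mol, which counts as about the same, both in electronic energy in the gas phase.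

Two other functionals remain. The first of them returns to the original basis set. The step now shows a 9.4 kcal/mol barrier in electronic energy above the reactant at its lowest located minimum at ωB97X-D/def2-SVP//B3LYP-D3(BJ)/def2-SVP in the gas phase. Alongside comes a reaction energy in electronic energy between the separate, relaxed molecules of the two sides at ωB97X-D/def2-SVP//B3LYP-D3(BJ)/def2-SVP in the gas phase that comes to -27.8 kcal/mol. Set against B3LYP-D3(BJ)/def2-SVP, ωB97X-D/def2-SVP//B3LYP-D3(BJ)/def2-SVP raises the barrier, counted from the reactant at its lowest located minimum, by 1.3 kcal/mol, both in electronic energy in the gas phase.

The last level differs in both functional and basis set. For this ring closure it yields an 11.6 kcal/mol barrier in electronic energy above the reactant at its lowest located minimum at M06-2X/6-311+G(d,p)//B3LYP-D3(BJ)/def2-SVP in the gas phase. Its counterpart for the two sides is a reaction energy in electronic energy between the separate, relaxed molecules of the two sides at M06-2X/6-311+G(d,p)//B3LYP-D3(BJ)/def2-SVP in the gas phase that comes to -25.1 kcal/mol. Set against B3LYP-D3(BJ)/def2-SVP, M06-2X/6-311+G(d,p)//B3LYP-D3(BJ)/def2-SVP raises the barrier, counted from the reactant at its lowest located minimum, by 3.5 kcal/mol, both in electronic energy in the gas phase.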